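`C[N-:7][N+:9]#[C:8]c1ccccc1.c1coc([CH:3]=[O:2])n1`

The ring of atoms in which the bonds change has five members, N7, N9, C8, O2 and C3, and the reaction as drawn brings them together: `C[N-:7][N+:9]#[C:8]c1ccccc1.c1coc([CH:3]=[O:2])n1>>C[N:7]1[N:9]=[C:8](c2ccccc2)[O:2][C@@H:3]1c1ncco1`.

The step drawn here, read from left to right, is a 1,3-dipolar cycloaddition of a nitrile imine to a carbonyl group.

What does each partner bring to that ring? In the left-hand partner, N7 carries a methyl group and the negative formal charge. N9 carries the positive formal charge and is triply bonded to C8, which bears the phenyl ring. In the aldehyde, C3 is doubly bonded to O2, and it also carries a hydrogen and a five-membered ring that holds one oxygen and one nitrogen.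

Which bonds must change? Two bonds form, C8-O2 and N7-C3. O2-C3 drops to a single bond. C8-N9, drawn triple on the left, is drawn double on the right. C3 then carries four different neighbours: its hydrogen, N7, O2 and the five-membered ring from the aldehyde.

How high is the saddle point on the way to this ring, and what number does the word barrier stand for? Any figure needs its convention. What follows is electronic energy at ωB97M-V/def2-TZVP on geometries from B3LYP-D3(BJ)/def2-SVP in the gas phase, with each barrier counted from the complex of the two partners, wherever nothing else is named. The calculation finds a 5.9 kcal/mol barrier in electronic energy above the complex of the two partners at ωB97M-V/def2-TZVP//B3LYP-D3(BJ)/def2-SVP in the gas phase.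

What becomes of that figure once the vibrations enter? With zero-point energy included, the saddle point has a 6.0 kcal/mol barrier in electronic energy with zero-point energy above the complex of the two partners at ωB97M-V/def2-TZVP//B3LYP-D3(BJ)/def2-SVP in the gas phase. Enthalpy is the next kind of energy, and it comes out as a 5.0 kcal/mol barrier in enthalpy above the complex of the two partners at ωB97M-V/def2-TZVP//B3LYP-D3(BJ)/def2-SVP in the gas phase. The harmonic free energy then gives a 7.3 kcal/mol barrier in free energy (harmonic, 1 atm) above the complex of the two partners at ωB97M-V/def2-TZVP//B3LYP-D3(BJ)/def2-SVP in the gas phase.

How do the soft vibrations enter? The treatment of low modes after Grimme gives each vibration an entropy between that of a harmonic oscillator and that of a free rotor, closer to the rotor the softer the vibration, while zero-point energy and enthalpy stay harmonic. Treated this way, the step has a 6.9 kcal/mol barrier in free energy (low modes after Grimme, 1 atm) above the complex of the two partners at ωB97M-V/def2-TZVP//B3LYP-D3(BJ)/def2-SVP in the gas phase.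

What does the standard state do to these two free energies? For the harmonic treatment, the computed value becomes a 7.3 kcal/mol barrier in free energy (harmonic, 1 M) above the complex of the two partners at ωB97M-V/def2-TZVP//B3LYP-D3(BJ)/def2-SVP in the gas phase. For the treatment of low modes, the calculation arrives at a 6.9 kcal/mol barrier in free energy (low modes after Grimme, 1 M) above the complex of the two partners at ωB97M-V/def2-TZVP//B3LYP-D3(BJ)/def2-SVP in the gas phase.

Where does the step lead? Beyond the saddle point lies the closed ring of the product, `CN1N=C(c2ccccc2)O[C@@H]1c1ncco1`.

The path has a reaction energy that comes to -42.6 kcal/mol in electronic energy between the minima at the two ends of the path at B3LYP-D3(BJ)/def2-SVP in the gas phase.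

The same path shows a reaction energy that comes to -54.0 kcal/mol in electronic energy between the minima at the two ends of the path at ωB97M-V/def2-TZVP//B3LYP-D3(BJ)/def2-SVP in the gas phase.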